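In `COc1ccc([N@@+:6](C)([CH2:9][C:4]#[CH:3])[O-:7])cc1>>COc1ccc([N:6](C)[O:7][CH:3]=[C:4]=[CH2:9])cc1`, the nitrogen N6 on the left carries four groups: a methyl group, a phenyl ring with a methoxy group para to N6, the oxygen O7, and a three-carbon chain attached through its methylene carbon C9. The step drawn here, read from left to right, is a [2,3] shift of propargylamine N-oxides to O-allenyl hydroxylamines. The left-hand molecule is a neutral N-oxide with two formal charges, plus on N6 and minus on O7. With four different groups, N6 is a stereocentre as drawn. From C9 the chain runs to C4 and ends at C3, which bears one hydrogen, and a triple bond joins C4 to C3. The right-hand molecule is an O-allenyl hydroxylamine with no formal charge on N6 or O7. Here N6 has three substituents: the methyl group, the aryl ring and O7. The new bond C3-O7 attaches the chain to oxygen through the carbon that was its far end on the left, and C9-N6 breaks. C4-C9 rises to a double bond. C3-C4, a triple bond on the left, is a double bond on the right. C4 now stands between two double bonds, C3 bears O7 and one hydrogen, and C9 is a terminal methylene carbon.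

Each reaction energy is taken between the reactant and the product, each at its lowest located minimum; both levels are run on one set of geometries, from B3LYP-D3(BJ)/def2-SVP; all energies are electronic energies in the gas phase. At B3LYP/def2-SVP this step's reaction energy is -26.7 kcal/mol; at B3LYP-D3(BJ)/def2-SVP it is -23.7 kcal/mol: a shift of +3.0 kcal/mol. In this class, with 36 steps counted, shifts run from +0.5 kcal/mol to +3.1 kcal/mol in eight cases of ten, with a median of +2.6 kcal/mol; among those counted, this step lies inside that span. With a further step of this class in hand, its reaction energy at B3LYP/def2-SVP plus 2.6 kcal/mol stands for the one at B3LYP-D3(BJ)/def2-SVP; 2.1 kcal/mol is the margin (how far that span reaches from its median); the margin tells how well the one level can stand in for the other in this class, not how accurate either is; the margin, 2.1 kcal/mol, is more than half of the median's 2.6 kcal/mol: the rule tells which way the reaction energy shifts rather than by how much. On this step: -26.7 kcal/mol plus 2.6 kcal/mol gives -24.1 kcal/mol; at B3LYP-D3(BJ)/def2-SVP the calculation gives -23.7 kcal/mol; the two values lie 0.4 kcal/mol apart, inside the margin; taken over unchanged, the value at B3LYP/def2-SVP would lie 3.0 kcal/mol from the one at B3LYP-D3(BJ)/def2-SVP. B3LYP-D3(BJ)/def2-SVP puts this step's reaction energy too low: on the same geometries ωB97M-V/def2-TZVP gives -16.5 kcal/mol.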